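`[O:3]=[C:4]=[CH2:1].O=[C:9](O)[NH2:8]`

Ketene carries an oxygen, O3, on its central carbon C4 and two hydrogens on its terminal carbon C1, and carbamic acid carries an amino group and a hydroxyl group on its carbonyl carbon C9: `[O:3]=[C:4]=[CH2:1].O=[C:9](O)[NH2:8]>>O=[C:9](O)[CH2:1][C:4](=[O:3])[NH2:8]`. This step is classed by the bonds that change in it: a carbon-carbon bond forms, a carbon-nitrogen bond forms, a carbon-nitrogen bond breaks and a carbon-carbon double bond becomes a single bond; the other members are steps that start from two molecules, taken from a public data set and computed anew, that share this pattern. The class takes in which changing bonds share an atom and leaves out all else in a structure; in size the members go up to 10 non-hydrogen atoms.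

What does ketene offer at its reacting atoms? C4 stands between two double bonds, C1-C4 and C4-O3, and bears no hydrogen. C1 is a methylene end.

What does the partner offer? Its one carbon, C9, bears a double-bonded oxygen, a hydroxyl group and the nitrogen N8, and N8 bears two hydrogens.

Which bonds change as drawn? Two bonds form and one breaks: C1-C9 and C4-N8 are new, and C9-N8 is lost. C1-C4 drops to a single bond.

Which atoms make up the ring of the reacting atoms? At the saddle point C1, C4, N8 and C9 form a four-membered ring, and O3 lies outside it.

What is new in the product? Its methylene carbon C1 stands between the carboxylic acid carbon C9 and the amide carbon C4, which now bears N8.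

In this class two molecules meet at the saddle point; its barriers here are measured from the separated molecules, at B3LYP-D3(BJ)/def2-SVP, gas phase, on that level's own geometries and harmonic frequencies. At absolute zero the vibrations still hold energy, the zero-point energy; its change up to the saddle point corrects the electronic barrier. With zero-point energy the barrier of this step reads 40.7 kcal/mol, in electronic energy 38.4 kcal/mol: they differ by the correction, +2.3 kcal/mol. Among 210 steps of this class the correction runs from +0.3 kcal/mol to +1.9 kcal/mol in four cases of five, with +1.1 kcal/mol as its median; the step told here lies over that range. With only the electronic barrier of a further step in hand: add 1.1 kcal/mol, keep 0.8 kcal/mol as margin; at least four of five counted steps lay inside. Tried on this step: 38.4 kcal/mol and 1.1 kcal/mol add up to 39.5 kcal/mol; the calculation gives 40.7 kcal/mol: 1.2 kcal/mol off, outside the margin.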